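`Cl[C:8]([CH:9]=[CH2:5])=[CH2:4].COC(=O)[C:1](Br)=[CH2:6]`

The ring of atoms in which the bonds change has six members: C4, C8, C9 and C5 come from one molecule, C1 and C6 from the other. The four-carbon part belongs to the diene `C=CC(=C)Cl`, labelled `Cl[C:8]([CH:9]=[CH2:5])=[CH2:4]`. Its open chain ends in two methylene groups, C4 and C5, and its inner carbons are C8 and C9. Chlorine is bonded to C8, and C9 carries one hydrogen. The diene is s-cis in the transition state, which is endo. The two-carbon part belongs to the alkene `C=C(Br)C(=O)OC`, labelled `COC(=O)[C:1](Br)=[CH2:6]`. Its carbon C6 is a methylene end with no substituent. Its carbon C1 bears both bromine and a methyl ester group, whose carbonyl carbon is bonded directly to C1.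

In the reaction, C5-C6 forms between two methylene ends, and C4-C1 forms between the other end of the diene and the carbon that bears bromine and the ester group. In the same step, C9-C8 rises to a double bond, C5-C9 drops to a single bond, C8-C4 drops to a single bond and C6-C1 drops to a single bond.

The product is `COC(=O)[C@]1(Br)CCC=C(Cl)C1`, labelled `COC(=O)[C@@:1]1(Br)[CH2:4][C:8](Cl)=[CH:9][CH2:5][CH2:6]1`, a ring of six carbons with its one ring double bond between C8 and C9. Chlorine stays on C8, which is now a ring alkene carbon. Bromine and the ester group both stay on C1, which is bonded to C4 and C6 in the ring and is a stereocentre as drawn. The methylene C4 stands between C1 and C8, and the methylenes C5 and C6 link C9 back to C1.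

This reaction's class has a card, which rests on 43 reactions of our own computing; each is, as drawn, a Diels-Alder reaction, and has a path that joins its two ends; all of them are computed here along the path that puts the dienophile's carbonyl, cyano or nitro group endo (under the diene, towards its two inner carbons) and places the carbon that bears it 1,3 to the diene's substituted carbon on the new ring, and pair a 2-substituted open-chain diene with a 1,1-disubstituted alkene. Energies are electronic energies at ωB97M-V/def2-TZVP//B3LYP-D3(BJ)/def2-SVP in the gas phase; a barrier counts from the separated molecules. Eight of ten barriers of the card lie between 14.4 kcal/mol and 19.2 kcal/mol; the median is 16.9 kcal/mol. Tried on its own members, each left out in turn, the median of the others misses the calculated barrier by 1.6 kcal/mol on the mean; 63% of these estimates lie within two kcal/mol. This reaction's own estimate, made without it, is 16.9 kcal/mol. The calculation gives a barrier of 17.0 kcal/mol. Among the card's barriers this one lies inside the span that holds eight of ten. At 0.1 kcal/mol too low, the estimate's miss is smaller than the card's mean error of 1.6 kcal/mol. At the saddle point, C5-C6 measures 1.98 Å to 2.11 Å in eight of ten of the card's reactions, 2.04 Å by the card's estimate and 2.07 Å in the calculation; C4-C1 measures 2.44 Å to 2.68 Å in eight of ten of the card's reactions, 2.56 Å by the card's estimate and 2.49 Å in the calculation. The saddle point is early, judged by how far the bond changes have come.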